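What happens to the bonds in `COc1ccccc1[C:6]1=[C:7](C#N)[C@H:2]2O[C@@H:1]1[CH:4]=[CH:8]2>>COc1ccccc1[C:6]#[C:7]C#N.o1[cH:2][cH:8][cH:4][cH:1]1`, and how high is the barrier of this step?

The bonds that have to break are C2-C7 and C1-C6. As drawn, from left to right, this step is a retro-Diels-Alder loss of an alkyne from a 7-oxanorbornadiene to a furan.

Let us take the reactant slowly, with its labels in view: `COc1ccccc1[C:6]1=[C:7](C#N)[C@H:2]2O[C@@H:1]1[CH:4]=[CH:8]2`. Its six-membered carbon ring runs through C1, C6, C7, C2, C8 and C4. One oxygen bridges C1 and C2 across that ring and closes two five-membered rings, one through C6 and C7, the other through C4 and C8. C1 and C2 are the bridgehead carbons. Each bears one hydrogen and the bridging oxygen; C1 is also bonded to C4 and C6, and C2 to C7 and C8.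

The skeleton holds two carbon-carbon double bonds, C6-C7 and C8-C4. C4 and C8 each bear one hydrogen. C6 bears a phenyl ring with a methoxy group on the ring carbon next to the point of attachment, and C7 bears the cyano group.

The two breaking bonds are the ones that tie C6 and C7 to the bridgeheads, C1-C6 on one side and C2-C7 on the other. With both gone, C6 and C7 leave as `COc1ccccc1[C:6]#[C:7]C#N`: C6-C7 rises to a triple bond, with the aryl ring on C6 and the cyano group on C7. The other five ring atoms make `[cH:4]1[cH:8][cH:2]o[cH:1]1`: C2-C8 and C4-C1 rise to double bonds, C8-C4 drops to a single bond, and the oxygen stays bonded to C1 and C2.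

Both barriers are electronic energies in the gas phase, counted from the reactant at its lowest located minimum, on geometries from B3LYP-D3(BJ)/def2-SVP. 33.4 kcal/mol at B3LYP-D3(BJ)/def2-SVP, 32.0 kcal/mol at B3LYP-D3(BJ)/def2-TZVP: this step's barrier moves by -1.4 kcal/mol between the two. The 193 steps of its class computed alike show -1.6 kcal/mol in the median for that change, eight of ten between -2.4 kcal/mol and -1.2 kcal/mol: this step lies inside that span. Add the class's median to a barrier at B3LYP-D3(BJ)/def2-SVP: in eight of ten or more of these steps the sum lay within 0.8 kcal/mol of the barrier at B3LYP-D3(BJ)/def2-TZVP; on a next step of the class allow for as much. On this step itself 33.4 kcal/mol with the median added gives 31.8 kcal/mol, 0.2 kcal/mol from the 32.0 kcal/mol at B3LYP-D3(BJ)/def2-TZVP: within that allowance; with nothing added the two barriers lie 1.4 kcal/mol apart; this step is one of the 193 steps counted. On the same geometries the more reliable ωB97M-V/def2-TZVP gives this step a barrier of 40.5 kcal/mol.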